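Notes on this step, to reread later. The forecaster could see the structures, the bonds that change, the level and the medium, and it could see no number from the calculation. Drawn out, the step is `C[C:3]#[N+:5][CH2-:2].C[C:1]#[C:9]c1ccco1>>C[C:3]1=[N:5][CH2:2][C:9](c2ccco2)=[C:1]1C`. The step drawn here, read from left to right, is a 1,3-dipolar cycloaddition of a nitrile ylide to an alkyne. Partner A is `[CH2-:2][N+:5]#[C:3]C`, which bears C2, C3 and N5, and partner B is `C[C:1]#[C:9]c1ccco1`, which bears C1 and C9.

Reading the drawing: C3-C1 and C2-C9 form. C1 carries a methyl group, C9 the furyl ring and C3 a methyl group of its own. C2 is the methylene end of the ylide. The product has a five-membered ring with one nitrogen in it.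

The forecaster reasoned that the methylene terminus should carry the largest frontier coefficient, so that end should lead; the premise is probably mistaken, as a simple nitrile ylide usually has its larger HOMO coefficient on the nitrile carbon. It reasoned that the furyl ring could delocalize the charge developing on the alkyne framework. The forecaster expected a markedly asynchronous transition state with the bond from the methylene carbon to the furyl-bearing carbon considerably more advanced. The forecaster pictured the nitrilium end still bending toward the methyl-bearing alkyne carbon at a longer distance. For the barrier, the forecaster judged the intrinsic electronic part to be low. It expected the loss of translational and rotational freedom to add an entropic cost on top. It also thought an internal aryl-substituted alkyne would be less reactive than a bare one. The forecaster expected a strongly exergonic step and so an early transition state with both forming bonds long.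

Now the calculation. The level is ωB97X-D/def2-TZVP//B3LYP-D3(BJ)/def2-SVP in the gas phase and the energies are given in free energy (harmonic, 1 atm), unless something else is named; a barrier is counted from the separated molecules. The end point of the path comes first, with a reaction energy of -77.3 kcal/mol in free energy (harmonic, 1 atm) between the separate, relaxed molecules of the two sides at ωB97X-D/def2-TZVP//B3LYP-D3(BJ)/def2-SVP in the gas phase. The saddle point on the way there has a single imaginary frequency of 275i cm-1. Its electronic height comes to a barrier of 5.2 kcal/mol in electronic energy above the separated molecules at B3LYP-D3(BJ)/def2-SVP in the gas phase. In free energy the climb comes out as a barrier of 22.1 kcal/mol in free energy (harmonic, 1 atm) above the separated molecules at ωB97X-D/def2-TZVP//B3LYP-D3(BJ)/def2-SVP in the gas phase. The blind forecast of 22.0 kcal/mol for the barrier in free energy (harmonic, 1 atm) above the separated molecules at ωB97X-D/def2-TZVP//B3LYP-D3(BJ)/def2-SVP in the gas phase came out 0.1 kcal/mol too low, which counts as a hit.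

What does it cost to bend the partners into that shape? The electronic distortion energy of partner A at B3LYP-D3(BJ)/def2-SVP in the gas phase, 8.1 kcal/mol, and that of partner B, 8.9 kcal/mol, are about the same. Their contact there brings an electronic interaction energy of -11.9 kcal/mol between the two distorted partners at the transition state at B3LYP-D3(BJ)/def2-SVP in the gas phase. Between the frontier orbitals, the gap from the HOMO of partner A to the LUMO of partner B at B3LYP-D3(BJ)/def2-SVP, 4.7 eV, is smaller than the gap from the HOMO of partner B to the LUMO of partner A at B3LYP-D3(BJ)/def2-SVP, 5.7 eV. For charges and bond orders, the bond orders are of Wiberg's kind, in the IAO basis and the charges are IAO charges, at B3LYP-D3(BJ)/def2-SVP. On the flow of charge, partner A has given up 0.14 e of charge at the transition state, and partner B has taken up 0.14 e of charge at the transition state.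

On to the geometry of the new bonds. The optimised structure has C3-C1 measuring 2.44 Å at the transition state. The forecast of 2.50 Å for C3-C1 came out 0.06 Å too long, which counts as a hit. The other new bond shows C2-C9 measuring 2.58 Å. The forecast of 2.15 Å for C2-C9 came out 0.43 Å too short. The motion across the saddle point divides up as well: C3-C1 makes up 39% of the stretching of the two forming bonds in the imaginary mode, and C2-C9 makes up 61% of the stretching of the two forming bonds in the imaginary mode.

How far have the new bonds come? The bond order of C3-C1 at the transition state, 0.20, and that of C2-C9, 0.17, are about the same. The two forming bonds have made 17% of their change in bond order on average at the transition state. At the transition state, C3-C1 and C2-C9 are about equally far along, with a synchronicity of 0.95 at the transition state. That is more synchronous than forecast, and the guess that C2-C9 would be well ahead does not hold. The blind forecast that the transition state would be early holds: this is an early transition state.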